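`N#CC[C:8]#[N+:9][S-:3].C[C:2](C)=[CH:6]CC#N>>C[C:2]1(C)[C:8](CC#N)=[N:9][S:3][C@H:6]1CC#N`

`[CH:8]#[N+:9][S-:3].C[C:2](C)=[CH:6]CC#N>>C[C:2]1(C)[CH:8]=[N:9][S:3][C@@H:6]1CC#N`

As drawn, from left to right, either reaction is a 1,3-dipolar cycloaddition of a nitrile sulfide to an alkene.

The alkene is the same in both reactions. Its C2 carries two methyl groups, and its C6 carries one hydrogen and a cyanomethyl chain ending in a nitrile. The reacting part of the other molecule is also the same: a chain of C8, N9 and S3, drawn with a carbon-nitrogen triple bond, a positive charge on N9 and a negative charge on S3.

In the cyanomethyl member and the hydrogen member alike, two new bonds form: C8-C2 and S3-C6. No bond breaks outright. C2-C6 drops to a single bond, and C8-N9, drawn triple in the nitrile sulfide, is drawn double in the product. The formal charges on N9 and S3 are gone in the product.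

The one group changed stands on C8, an atom that gains a bond in the reaction. The cyanomethyl member has a cyanomethyl group there, and the hydrogen member has a hydrogen.

Each product is a five-membered ring of C2, C8, N9, S3 and C6, with nitrogen and sulfur bonded to each other. C2 keeps its two methyl groups, and C6 keeps its hydrogen and its cyanomethyl chain. The cyanomethyl member's ring carries a cyanomethyl group on C8 as well as on C6, and the hydrogen member's ring carries one on C6 alone.

The kind of energy and the level stay the same throughout: electronic energy, at B3LYP-D3(BJ)/def2-SVP; the zero of both barriers is the separated molecules; no structure is optimised anew in the solvent model: the geometries are the gas-phase ones; gaps of 1.0 kcal/mol or less are left uncalled.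

In the gas phase one finds a barrier of 2.3 kcal/mol for the cyanomethyl member and of 5.8 kcal/mol for the hydrogen member; the cyanomethyl member's is the lower by 3.5 kcal/mol.

The barriers in a conductor-like polarizable continuum model of toluene are 5.2 kcal/mol for the cyanomethyl member and 7.4 kcal/mol for the hydrogen member; between the two lies a gap of 2.2 kcal/mol, the cyanomethyl member being the lower.

The barriers move by +2.9 kcal/mol for the cyanomethyl member and by +1.6 kcal/mol for the hydrogen member between the gas phase and the conductor-like model of toluene; the gap between the two, counted as the hydrogen member's barrier less the cyanomethyl member's, changes from +3.5 kcal/mol to +2.2 kcal/mol, by 1.3 kcal/mol.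

For the 522 pairs counted in this class, which 364 reactions make up, by size, the median move is 1.5 kcal/mol for a barrier and 0.3 kcal/mol for a gap, and eight gaps of ten move by 0.6 kcal/mol or less; 284 of the pairs have a gap that is called in the gas phase: in the conductor-like model of toluene the order is kept in 258 of these, turned round in none and too close to call in 26; this pair is among those counted.

With a further pair of the class in view, what the gap is in the gas phase serves as the estimate in the conductor-like model of toluene, and 0.6 kcal/mol is what eight of ten keep within; against a gap's 0.3 kcal/mol, a barrier's own median move is 1.5 kcal/mol: twice as much or more; these numbers leave aside how near the continuum model comes to the truth.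

This pair's gap moves by 1.3 kcal/mol, beyond the 0.6 kcal/mol that eight of ten keep; and the order stands: the lower barrier is the cyanomethyl member's in the gas phase and in the conductor-like model of toluene.

How often such an estimate holds was counted on some computed cases of the class; for further cases it may hold less often.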